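`[H]/N=[CH:3]\[C:1](N)=[C:4](\C)[NH:9]C`

Both reactants share one skeleton: the imine carbon C3 is bonded to C1, C1 bears an amino group and a double bond to C4, and C4 bears the methylamino nitrogen N9. The one group that differs stands on C4 beside N9: a methyl group in `[H]/N=[CH:3]\[C:1](N)=[C:4](\C)[NH:9]C`, a second amino group in `[H]/N=[CH:3]\[C:1](N)=[C:4](\N)[NH:9]C`. The step moves N9 from C4 to C3: N9-C3 forms, C1-C3 breaks and N9-C4 breaks, and the reacting atoms C1, C3, N9 and C4 form a ring of four atoms at the transition state. The products are `[H]/N=[CH:3]\[NH:9]C`, common to both members, and a molecule with a triple bond between C1 and C4, `CC#CN` in the methyl member and `NC#CN` in the amino member. The varied group thus sits directly on an atom that loses a bond, the carbon that N9 leaves.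

From these structures one would expect C4 to lose electron density as N9 departs. The forecaster reasoned that an amino group on C4 would feed its lone pair into that carbon as N9 departs. It reasoned that the same group would keep N9 more nucleophilic for its attack on C3. A methyl group should offer only weak donation and nothing comparable at C4. The forecaster argued that both groups would act as ordinary donors in the reactant, with less difference there than at the transition state. The forecaster expected the amino member to have the lower barrier and guessed a definite gap between the two members.

What follows is electronic energy at ωB97M-V/def2-TZVP on geometries from B3LYP-D3(BJ)/def2-SVP in the gas phase wherever nothing else is named, with each barrier counted from the minimum at the reactant end of the path. The blind forecast that the amino member would have the lower barrier holds: the barrier in electronic energy above the minimum at the reactant end of the path at ωB97M-V/def2-TZVP//B3LYP-D3(BJ)/def2-SVP in the gas phase for the amino member, 82.3 kcal/mol, is lower than that for the methyl member, 84.0 kcal/mol. On the size of the gap, the blind forecast of 4.0 kcal/mol for the gap by which the amino member would lie below the other, both barriers taken in electronic energy above the minimum at the reactant end of the path at ωB97M-V/def2-TZVP//B3LYP-D3(BJ)/def2-SVP in the gas phase, came out 2.3 kcal/mol too large. The barrier in electronic energy above the minimum at the reactant end of the path at ωB97M-V/def2-TZVP//B3LYP-D3(BJ)/def2-SVP in the gas phase of the amino member lies 1.7 kcal/mol below that of the methyl member. The calculation also gives an 81.6 kcal/mol barrier in electronic energy above the minimum at the reactant end of the path at B3LYP-D3(BJ)/def2-SVP in the gas phase for the methyl member. Beside it stands an 80.4 kcal/mol barrier in electronic energy above the minimum at the reactant end of the path at B3LYP-D3(BJ)/def2-SVP in the gas phase for the amino member.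

Bond orders are Wiberg bond orders in the IAO basis and charges are IAO charges, at B3LYP-D3(BJ)/def2-SVP. The bonds to ask about at each transition state start at N9, the atom that leaves C4 for C3. The two members are about the same in the share of its change in bond order that N9-C3 has made, the share of its change in bond order that N9-C4 has made and the charge on C3, all at the transition state. At the transition state of the methyl member, N9-C3 and N9-C4 are about equally far along. At the transition state of the amino member, N9-C4 and N9-C3 are about equally far along. The remaining bond is C1-C3, which joins the imine carbon to the rest of the skeleton. At the transition state of the methyl member, N9-C3 is further along than C1-C3, and N9-C4 is further along than C1-C3 at the transition state of the methyl member. At the transition state of the amino member, C1-C3 is less advanced than N9-C3, and at the transition state of the amino member, N9-C4 is further along than C1-C3. Between the members, the share of its change in bond order that C1-C3 has made at the transition state of the amino member, 30%, is smaller than that at the transition state of the methyl member, 43%. At the product end of the path, the reaction energy in electronic energy between the minima at the two ends of the path at ωB97M-V/def2-TZVP//B3LYP-D3(BJ)/def2-SVP in the gas phase for the methyl member, 24.1 kcal/mol, is lower than that for the amino member, 33.3 kcal/mol.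

The charges on the reacting atoms come next, starting with N9, the atom shared by both bonds at the nitrogen. The charge on N9 at the transition state of the methyl member, -0.32 e, is more positive than that at the transition state of the amino member, -0.35 e. At C1, the atom that carries the amino group common to both members, the charge on C1 at the transition state of the amino member, 0.09 e, is more positive than that at the transition state of the methyl member, 0.03 e. Does the barrier go along with the charge on C1 at the transition state?

In this pair the lower barrier in electronic energy above the minimum at the reactant end of the path at ωB97M-V/def2-TZVP//B3LYP-D3(BJ)/def2-SVP in the gas phase goes with the more positive charge on C1 at the transition state.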